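`C[C@@H:3]1[CH:5]=[C:1](c2ccccn2)[CH2:8][N:6]=[N:2]1>>C/[CH:3]=[CH:5]\[C:1](c1ccccn1)=[CH2:8].[N:6]#[N:2]`

`COC(OC)[C:1]1=[CH:5][C@@H:3](C)[N:2]=[N:6][CH2:8]1>>COC(OC)[C:1](/[CH:5]=[CH:3]\C)=[CH2:8].[N:2]#[N:6]`

Each of the two reactions drawn here, read from left to right, is a retro-Diels-Alder loss of dinitrogen from a 3,6-dihydropyridazine to a diene.

The 2-pyridyl member and the dimethoxymethyl member differ at one position: the group on C1. In the 2-pyridyl member, C1 carries a pyridine ring through the ring carbon beside the ring nitrogen; in the dimethoxymethyl member, C1 carries a carbon that bears two methoxy groups and one hydrogen. Each reactant is a six-membered ring running C1, C5, C3, N2, N6, C8 and back to C1, with one double bond between C1 and C5 and another between N2 and N6. C3 bears a methyl group and a hydrogen, C5 one hydrogen, C8 two hydrogens. In both reactions two bonds break, C3-N2 and C8-N6, and no bond forms between atoms that were apart. C3-C5 rises to a double bond, C1-C8 rises to a double bond, C5-C1 drops to a single bond, and N6-N2 rises to a triple bond. The varied group sits on C1, an atom that neither gains nor loses a neighbour; C1 is bonded directly to C5 and to C8, and C8 is an atom that loses its bond to N6. The products are dinitrogen and an open-chain diene, in which C1 bears the varied group, C8 is a methylene end, and C3 bears the methyl group.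

All barriers here are electronic energies from one level, B3LYP-D3(BJ)/def2-SVP; either member's barrier starts from the reactant at its lowest located minimum; two barriers that lie 1.0 kcal/mol or less apart count as too close to call; one set of geometries, from the gas phase, serves both media.

The 2-pyridyl member comes to a barrier of 14.8 kcal/mol in the gas phase, the dimethoxymethyl member to one of 13.7 kcal/mol; between the two lies a gap of 1.1 kcal/mol, the dimethoxymethyl member being the lower.

The barriers in a conductor-like polarizable continuum model of acetonitrile are 16.7 kcal/mol for the 2-pyridyl member and 16.5 kcal/mol for the dimethoxymethyl member, a gap of 0.2 kcal/mol: too close to call.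

The change from the gas phase to the conductor-like model of acetonitrile moves the 2-pyridyl member's barrier by +1.9 kcal/mol and the dimethoxymethyl member's by +2.8 kcal/mol; the dimethoxymethyl member's barrier less the 2-pyridyl member's makes a gap of -1.1 kcal/mol before the change and of -0.2 kcal/mol after, a move of 0.9 kcal/mol.

With 315 pairs of 253 reactions of this class counted, a gap moves by 0.4 kcal/mol in the median where a barrier moves by 1.9 kcal/mol (sizes alone), and by 0.8 kcal/mol or less in eight pairs of ten; among the 144 pairs with a called gap in the gas phase the order is the same in the conductor-like model of acetonitrile for 124, the other way round for 1 and too close to call for 19; this pair is one of those counted.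

As for a further pair of this class, the gap in the gas phase stands for the gap in the conductor-like model of acetonitrile, give or take 0.8 kcal/mol in eight cases of ten; a barrier by itself moves by 1.9 kcal/mol in the median, at least twice as far as a gap (0.4 kcal/mol); the 0.8 kcal/mol comes from the spread of the gaps' moves and holds nothing of the error of the continuum model.

This pair's own move of the gap, 0.9 kcal/mol, lies beyond the 0.8 kcal/mol of eight in ten; and the order that is called in the gas phase cannot be called in the conductor-like model of acetonitrile.

How often such an estimate holds was counted on some computed cases of the class; for further cases it may hold less often.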